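I look at the structures as drawn: `CS[C:3](=[S:9])[O:2][c:6]1cccc(C(=O)N(C)C)c1>>CS[C:3]([S:9][c:6]1cccc(C(=O)N(C)C)c1)=[O:2]`. On the left, ring carbon C6 bears O2, and O2 is bonded to C3. C3 carries a double bond to S9 and also a sulfur with a methyl group on it. The six-membered ring holds a dimethylamide group meta to C6. On the right, that same ring carbon bears S9, and S9 is bonded to C3.

Now I list the changes. C6-S9 forms. C6-O2 breaks. O2-C3 rises to a double bond. C3-S9 drops to a single bond. The ring leaves one heteroatom and lands on the other.

The step drawn here, read from left to right, is a 1,3 shift of an aryl group from oxygen to sulfur in O-aryl thiono compounds.

I have questions to settle, and I take them in order. How high is the saddle point between these two structures? Does that number move when I change the kind of energy? From where do I count it? And where does the step end?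

I fix the terms of the count here: the level is ωB97M-V/def2-TZVP//B3LYP-D3(BJ)/def2-SVP in the gas phase, the energies are given in electronic energy and a barrier is counted from the reactant at its lowest located minimum, unless something else is named. The climb comes out as a barrier of 42.8 kcal/mol in electronic energy above the reactant at its lowest located minimum at ωB97M-V/def2-TZVP//B3LYP-D3(BJ)/def2-SVP in the gas phase.

That is the bare electronic energy, and I go on from it one kind at a time. Zero-point energy is the vibrational energy that a molecule keeps even at absolute zero. With that term included, I get a barrier of 41.0 kcal/mol in electronic energy with zero-point energy above the reactant at its lowest located minimum at ωB97M-V/def2-TZVP//B3LYP-D3(BJ)/def2-SVP in the gas phase.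

Enthalpy is the next kind, and the calculation has a barrier of 41.0 kcal/mol in enthalpy above the reactant at its lowest located minimum at ωB97M-V/def2-TZVP//B3LYP-D3(BJ)/def2-SVP in the gas phase.

Now free energy, where I write down a barrier of 41.3 kcal/mol in free energy (harmonic, 1 atm) above the reactant at its lowest located minimum at ωB97M-V/def2-TZVP//B3LYP-D3(BJ)/def2-SVP in the gas phase. Beside it stands a shift taken on the geometry's own functional: the barrier, counted from the reactant at its lowest located minimum, falls by 1.5 kcal/mol when free energy (harmonic, 1 atm) takes the place of electronic energy at B3LYP-D3(BJ)/def2-SVP in the gas phase.

Next I change the treatment of the low modes, and I arrive at a barrier of 41.0 kcal/mol in free energy (low modes after Grimme, 1 atm) above the reactant at its lowest located minimum at ωB97M-V/def2-TZVP//B3LYP-D3(BJ)/def2-SVP in the gas phase.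

The standard state is the last thing to change. For the harmonic treatment I note a barrier of 41.3 kcal/mol in free energy (harmonic, 1 M) above the reactant at its lowest located minimum at ωB97M-V/def2-TZVP//B3LYP-D3(BJ)/def2-SVP in the gas phase. For the Grimme treatment I note a barrier of 41.0 kcal/mol in free energy (low modes after Grimme, 1 M) above the reactant at its lowest located minimum at ωB97M-V/def2-TZVP//B3LYP-D3(BJ)/def2-SVP in the gas phase.

Now the starting point. This is one molecule rearranging, with a single reactant on the left. The reactant end of the path is a starting point of its own. That starting point carries a barrier of 42.8 kcal/mol in electronic energy above the minimum at the reactant end of the path at ωB97M-V/def2-TZVP//B3LYP-D3(BJ)/def2-SVP in the gas phase.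

Last question: where does the step lead?

The step shows a reaction energy of -11.5 kcal/mol in electronic energy between the minima at the two ends of the path at B3LYP-D3(BJ)/def2-SVP in the gas phase.

The step has a reaction energy of -13.4 kcal/mol in electronic energy between the minima at the two ends of the path at ωB97M-V/def2-TZVP//B3LYP-D3(BJ)/def2-SVP in the gas phase.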